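Start with what sits at the reacting atoms in `[BH3-:5][NH3+:3].FC(F)(F)[C:6](c1ccc(Br)cc1)=[O:1]>>[BH2:5][NH2:3].FC(F)(F)[C@H:6](c1ccc(Br)cc1)[OH:1]`. As drawn, from left to right, this step is a transfer of two hydrogens from an amine borane to a carbonyl group.

The carbonyl carbon C6 has three neighbours as drawn: its oxygen O1, a trifluoromethyl group and a benzene ring, and that ring carries a bromine at the position opposite C6. C6 bears no hydrogen, and O1 has no neighbour besides C6. The second molecule is the amine borane, in which nitrogen N3 and boron B5 are joined by a single bond, with no carbon on either atom. N3 carries three hydrogens and a formal plus charge. B5 carries three hydrogens and a formal minus charge. Two of those six hydrogens are named here after the atoms they start on: H3 on N3 and H5 on B5.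

Two bonds form and two break in this step, and all four are bonds to a named hydrogen. The hydrogen on nitrogen passes to oxygen: H3-N3 breaks and H3-O1 forms. The hydrogen on boron passes to carbon: B5-H5 breaks and H5-C6 forms. In the same step the C6-O1 double bond drops to a single bond. The other four hydrogens stay on their atoms.

New in the organic product is the alcohol group, with the former H3 on O1, and the former H5 on C6, which is now a stereocentre with the configuration as drawn. In the other product, N3 and B5 each carry two hydrogens, and neither atom has a formal charge.

Gas phase, electronic energies, barriers from the complex of the two partners; the geometries come from B3LYP-D3(BJ)/def2-SVP. Counted from the separated molecules this step's barrier at B3LYP-D3(BJ)/def2-SVP is negative, -3.7 kcal/mol: the two first bind to a complex 11.3 kcal/mol below them, and the saddle point still lies below where they started; so the barriers here count from that complex. Keep basis-set superposition in mind: with a double-zeta basis, partners that sit close use each other's basis functions, so the complex and the saddle point both come out a few kcal/mol too low relative to the separated molecules. From B3LYP-D3(BJ)/def2-SVP to ωB97M-V/def2-TZVP this step's barrier goes from 7.6 kcal/mol to 10.4 kcal/mol: by +2.8 kcal/mol. That move has a median of +3.4 kcal/mol in its class (155 steps computed alike) and runs from +2.4 kcal/mol to +4.3 kcal/mol in eight of ten: this step lies inside that span. The barrier at B3LYP-D3(BJ)/def2-SVP with the class's median added came within 1.0 kcal/mol of the barrier at ωB97M-V/def2-TZVP in eight of ten or more of these steps: allow for as much on a next step of the class. This step's own sum, 11.0 kcal/mol, misses its barrier at ωB97M-V/def2-TZVP by 0.6 kcal/mol: within the allowance; without the median added the miss is 2.8 kcal/mol; this step is one of the 155 steps counted.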